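`C/[N:6]=[C:4](\C)[O:9][C:8](=O)c1c(F)c(F)c(F)c(F)c1F`

The bond to be made is N6-C8 and the bond to be broken is O9-C8, in the reaction `C/[N:6]=[C:4](\C)[O:9][C:8](=O)c1c(F)c(F)c(F)c(F)c1F>>C[N:6]([C:4](C)=[O:9])[C:8](=O)c1c(F)c(F)c(F)c(F)c1F`. Reading the left-hand structure outward from C4, this carbon carries a methyl group, a double bond to N6 and a single bond to O9. N6 carries a methyl group of its own and has no other substituent. O9 links C4 to C8, and C8 is a carbonyl carbon whose remaining substituent is a benzene ring with fluorine on all five free positions. N6 and C8 are joined through C4 and O9, so the acyl group, meaning C8 with its carbonyl oxygen and its ring, passes from one end of the N6-C4-O9 unit to the other. C8 has three neighbours on both sides of the arrow, and it exchanges O9 for N6. O9 goes from two neighbours to one, and N6 goes from two neighbours to three. The double bond at C4 changes partner, from N6 to O9, so C4 becomes a carbonyl carbon with O9 as its oxygen. Both methyl groups, the ring and the carbonyl oxygen on C8 keep their attachments. The drawn product therefore has N6 standing between two carbonyl groups and bearing three carbon substituents: its methyl group, C4 and C8. One molecule goes in and one comes out, with the same atoms. How high is the saddle point of this shift?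

Energies are electronic, at B3LYP-D3(BJ)/def2-SVP; the barrier is counted from the minimum at the reactant end of the path; each number in a solvent rests on single points at the gas-phase geometries and is set against the gas phase; 0.5 kcal/mol or less counts as about the same. For this transfer of C8 from O9 to N6 the calculation finds a barrier of 18.3 kcal/mol in the gas phase. For acetonitrile, the conductor-like model lowers the barrier by 2.3 kcal/mol; SMD lowers it by 2.7 kcal/mol. For toluene, the conductor-like model lowers the barrier by 1.3 kcal/mol; SMD lowers it by 1.9 kcal/mol. Of the two solvents in the conductor-like model, acetonitrile gives the lower barrier, by 1.0 kcal/mol. The charges are IAO charges. The labelled atoms are, as drawn, the nitrogen N6, the carbon C4 between N6 and O9, the oxygen O9 and the acyl carbon C8, and at them N6-C8 forms, O9-C8 breaks, C4-O9 rises to a double bond and C4-N6 drops to a single bond. Signs aside, the labelled atoms bear about as much charge at the transition state as at the reactant end of the path. Take 100 steps computed alike whose labelled atoms bear about as much charge, signs aside, at the transition state: acetonitrile in the conductor-like model lowers the barrier in 46 of them, leaves it about the same in 36 and raises it in 18; this step is among the 46 with the lower barrier; in SMD acetonitrile lowers this step's barrier.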